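A ring of reacting atoms: that is the forecaster's first thought on seeing `CC[CH2:1][O:5][N:2](O)[CH3:3]`. I follow it. H1 sits on C1, C1 is bonded to O5, O5 to N2, N2 to C3, and C3 carries H3. The products are `CC[CH:1]=[O:5]`, `[CH2:3]=[N:2]O` and `[H][H]`. I read off what must happen. N2-O5 breaks. C1-H1 breaks. C3-H3 breaks. H1-H3 forms. C1-O5 rises to a double bond, and C3-N2 rises to a double bond. That is the whole bookkeeping.

Now the forecaster's reasoning, kept short. The forecaster reasoned that the nitrogen-oxygen bond would be cheap to cleave. It reasoned that the two new pi bonds would pay something back. The forecaster thought that giving up two carbon-hydrogen bonds in the same step should be costly in itself. Weighing these, it expected a barrier set mostly by the hydrogens. For the geometry, both carbon-hydrogen bonds were expected to be stretched but still present. The forecaster argued that the oxygen lone pairs should make C1 easier to deplete, and it expected the bond on the aldehyde side to be stretched a little less than the one on the imine side. The forecaster judged that breaking and forming would be roughly balanced, so the transition state should sit in the middle of the path.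

I move to the calculation, geometry to begin with. The reacting atoms form a ring of six atoms at the saddle point. I take the methyl side. The optimised reactant has a C3-H3 distance of 1.10 Å at the reactant end of the path. At the saddle point I find a C3-H3 distance of 1.32 Å at the transition state. The forecast of 1.50 Å for C3-H3 was 0.18 Å too long.

Next the propyl side. The starting structure shows a C1-H1 distance of 1.11 Å at the reactant end of the path. The saddle point has a C1-H1 distance of 1.37 Å at the transition state. On this length, the forecast of 1.45 Å for C1-H1 was 0.08 Å too long, which counts as a hit.

Two bonds of the ring remain. The hydrogens stand at an H1-H3 distance of 1.00 Å, and the central bond shows an N2-O5 distance of 2.22 Å. What moves in the mode? The saddle point carries a single imaginary frequency of 1319i cm-1. In it, H1-H3 makes up 43% of the stretching of the four forming and breaking bonds in the imaginary mode, while N2-O5 makes up 0% of the stretching of the four forming and breaking bonds in the imaginary mode.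

How far has each bond come? A convention is needed here: bond orders are Wiberg bond orders in the IAO basis and charges are IAO charges, at B3LYP-D3(BJ)/def2-SVP. With that settled, N2-O5 has covered 71% of the way to its product bond order at the transition state, and H1-H3 has covered 36% of the way to its product bond order. For the carbon-hydrogen pair, C1-H1 has covered 51% of the way to its product bond order, and C3-H3 has covered 46% of the way to its product bond order. I also note that along the path C1-H1 and C3-H3 change together. Over the set, on average the four forming and breaking bonds stand at 51% of their change in bond order at the transition state. As to where the saddle point lies, the blind forecast that the transition state would be central holds: the transition state is central.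

Only the energy is left. I fix the terms: what follows is electronic energy at ωB97M-V/def2-TZVP on geometries from B3LYP-D3(BJ)/def2-SVP in the gas phase wherever nothing else is named, with each barrier counted from the minimum at the reactant end of the path. The two ends of the path are linked by a reaction energy in electronic energy between the minima at the two ends of the path at ωB97M-V/def2-TZVP//B3LYP-D3(BJ)/def2-SVP in the gas phase that comes to -2.5 kcal/mol. The geometry level itself yields a barrier of 45.5 kcal/mol in electronic energy above the minimum at the reactant end of the path at B3LYP-D3(BJ)/def2-SVP in the gas phase. A second functional returns a barrier of 58.3 kcal/mol in electronic energy above the minimum at the reactant end of the path at M06-2X/def2-TZVP//B3LYP-D3(BJ)/def2-SVP in the gas phase. The value I keep is a barrier of 55.8 kcal/mol in electronic energy above the minimum at the reactant end of the path at ωB97M-V/def2-TZVP//B3LYP-D3(BJ)/def2-SVP in the gas phase. The blind forecast of 45.0 kcal/mol for the barrier in electronic energy above the minimum at the reactant end of the path at ωB97M-V/def2-TZVP//B3LYP-D3(BJ)/def2-SVP in the gas phase was 10.8 kcal/mol too low.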